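Which bonds change in the step `CN(C)C(=O)C[C:9](C)([CH3:1])[Se@:6](C)=[O:8]>>CN(C)C(=O)C[C:9](C)=[CH2:1].C[Se:6][OH:8]`, how high is its barrier, and where does that barrier stand in its class? Bond H1-O8 forms, bond H1-C1 breaks and bond C9-Se6 breaks. The step drawn here, read from left to right, is a selenoxide syn elimination. The reactant `CN(C)C(=O)C[C:9](C)([CH3:1])[Se@:6](C)=[O:8]` has Se6 as a stereocentre as drawn, with three neighbours: a methyl group, O8 through a double bond, and C9. C9 bears four groups: Se6, a second methyl group, the methyl carbon C1 that holds H1, and a methylene group. That methylene group leads on to the carbonyl carbon of a dimethylamide group. New in the product `[CH2:1]=[C:9](C)CC(=O)N(C)C` is the double bond between the two carbons: C1-C9 rises to a double bond, C1 is now a methylene end, and C9 bears a methyl group and the chain to the amide beside it. New in the product `C[Se:6][OH:8]` is the hydroxyl group: O8 now bears the former H1, and Se6 bears its methyl group and O8 by a single bond. Both barriers are electronic energies in the gas phase, counted from the reactant at its lowest located minimum, on geometries from B3LYP-D3(BJ)/def2-SVP. This step's barrier reads 16.9 kcal/mol at B3LYP-D3(BJ)/def2-SVP and 20.0 kcal/mol at B3LYP-D3(BJ)/def2-TZVP, a move by +3.1 kcal/mol. The moves of 151 steps computed alike in its class have the median +2.6 kcal/mol; between +1.6 kcal/mol and +3.2 kcal/mol fall eight of ten moves: this step lies inside that span. The barrier at B3LYP-D3(BJ)/def2-TZVP of a next step computed alike is estimated by its barrier at B3LYP-D3(BJ)/def2-SVP with the class's median added, give or take 1.0 kcal/mol: the sum lay that near in eight of ten or more of the steps counted. Taken as it is, this step's barrier at B3LYP-D3(BJ)/def2-SVP misses the one at B3LYP-D3(BJ)/def2-TZVP by 3.1 kcal/mol; the sum with the median is 19.5 kcal/mol, 0.5 kcal/mol the distance left: within the allowance. This step belongs to the 151 steps counted.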